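The bonds to make and break, each by its atom labels, can be read off this drawn reaction: `C[C@@H:7]1[CH:6]=[C:1](c2ccccc2Cl)[CH2:4][C:9]1=[O:8]>>C/[CH:7]=[CH:6]/[C:1](c1ccccc1Cl)=[CH2:4].[C-:9]#[O+:8]`. As drawn, from left to right, this step is a cheletropic loss of carbon monoxide from a cyclic ketone to a diene.

C7-C9 and C4-C9 break, and both belong to the same atom, the carbonyl carbon C9. As drawn, no bond forms between atoms that were apart. The reactant is a five-membered carbon ring carrying a ketone. Going round it, the atoms run C9, C7, C6, C1, C4 and back to C9, with one ring double bond at C6-C1. C9 carries O8 and has C7 on one side and C4 on the other. C7 is a stereocentre: it bears a hydrogen and a methyl group. C6 bears one hydrogen. C1 bears the aryl group, a phenyl ring with a chlorine on the carbon next to the point of attachment. C4 is a methylene carbon. C7 and C4 are not neighbours: C6 and C1 stand between them. Four bonds among these atoms change their order. C7-C6 rises to a double bond, C1-C4 rises to a double bond, C6-C1 drops to a single bond, and C9-O8 rises to a triple bond. No bond of the aryl ring is among those that change, and neither is the carbon-chlorine bond or the bond from the methyl group to C7. The ring is gone in the product: C9 and O8 form carbon monoxide, and the open chain that remains is a diene, with the methyl group on C7 drawn trans to C1 across the new double bond and C4 now a methylene end.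

Gas phase, electronic energies, barriers from the reactant at its lowest located minimum; the geometries come from B3LYP-D3(BJ)/def2-SVP. From B3LYP-D3(BJ)/def2-SVP to B3LYP-D3(BJ)/def2-TZVP this step's barrier goes from 52.1 kcal/mol to 48.3 kcal/mol: by -3.8 kcal/mol. For that change the class's median is -3.5 kcal/mol over 378 steps computed alike; eight of ten lie between -4.0 kcal/mol and -2.7 kcal/mol; this step lies inside that span. What to allow for on a next step of this class computed alike: 0.8 kcal/mol around the barrier at B3LYP-D3(BJ)/def2-SVP with the class's median added, as in eight of ten or more of these steps. Tried on this step: 48.6 kcal/mol expected, 48.3 kcal/mol found at B3LYP-D3(BJ)/def2-TZVP: off by 0.3 kcal/mol, inside the allowance.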